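Note to self, start from the reactant, `O=[C:2]1O[CH2:9][CH:8](O)[O:3]1`, a five-membered cyclic carbonate. C2 is the carbonate carbon: it has a doubly bonded oxygen outside the ring, and it is bonded to O3 and to the unlabelled ring oxygen. O3 links C2 to C8. C8 carries a hydroxyl group and one hydrogen, and it is bonded to C9. C9 is a methylene carbon, bonded to that unlabelled ring oxygen. The step as drawn: `O=[C:2]1O[CH2:9][CH:8](O)[O:3]1>>O[CH:8]=[O:3].O=[C:2]1O[CH2:9]1`.

A carbon-carbon bond forms, a carbon-carbon bond breaks, a carbon-oxygen bond breaks and a carbon-oxygen single bond becomes a double bond: this step and the other members of its class, steps that start from one molecule, taken from two public data sets and computed anew, share this pattern of bonds. The sorting looks at the changing bonds and at which of them share an atom, at nothing beyond in the molecule; the members hold up to 10 non-hydrogen atoms.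

Now the labels. The new carbon-carbon bond is C9-C2, and the carbon-carbon bond that is lost is C8-C9. C2-O3 breaks, and C8-O3 rises to a double bond. The five-membered ring is cut at C8-C9 and at C2-O3, and one molecule comes apart into two. At the saddle point C2, C9, C8 and O3 form a ring of four atoms. One product is formic acid, `O[CH:8]=[O:3]`, where C8 now bears O3 as its carbonyl oxygen. The other is a three-membered lactone, `O=[C:2]1O[CH2:9]1`: the new ring is C2, C9 and the ring oxygen, with C2 bearing C9 in place of O3.

The two barriers are taken from the minimum at the reactant end of the path; one level serves throughout, B3LYP-D3(BJ)/def2-SVP in the gas phase, for geometries and harmonic frequencies too; in this class one molecule passes through the saddle point. At absolute zero the vibrations still hold energy, the zero-point energy; its change up to the saddle point corrects the electronic barrier. A correction of -3.9 kcal/mol leads from this step's barrier of 94.2 kcal/mol in electronic energy to 90.3 kcal/mol with zero-point energy. 101 steps counted for the class: a median correction of -3.2 kcal/mol, four in five between -4.4 kcal/mol and -2.2 kcal/mol; this step's correction lies inside that range. An estimate for a further step of the class: its electronic barrier with 3.2 kcal/mol taken off, give or take 1.2 kcal/mol; at least four counted steps in five bear that out. Here: 94.2 kcal/mol less 3.2 kcal/mol leaves 91.0 kcal/mol, against 90.3 kcal/mol computed: 0.7 kcal/mol apart, inside the margin.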